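`CO/[CH:6]=[CH:11]/[CH:8]=[CH:3]\[CH:7]=[C:10](\C)[CH3:4]`

Start with the two ends of the chain as drawn. A methoxy group sits on C6, and C10 carries two methyl carbons, one of which is C4 with its H4. Here is the step: `CO/[CH:6]=[CH:11]/[CH:8]=[CH:3]\[CH:7]=[C:10](\C)[CH3:4]>>CO[CH2:6]/[CH:11]=[CH:8]\[CH:3]=[CH:7]/[C:10](C)=[CH2:4]`. What changes? The H4-C6 bond forms and the H4-C4 bond breaks. Along the chain, C4-C10, C7-C3 and C8-C11 rise to a double bond, while C10-C7, C3-C8 and C11-C6 drop to a single bond. As drawn, from left to right, this step is a [1,7]-sigmatropic hydrogen shift.

What would you expect from these structures? The forecaster reasoned that the methoxy group should make C6 somewhat more ready to accept the hydrogen. It expected the methyl groups at C10 to favour the coiled shape that the shift would need. A barrier somewhat below that of a bare triene should result. And the energy of the two sides? The forecaster reasoned that the oxygen would lose its conjugation with the chain once C6 became saturated. It expected the trisubstituted double bond to give way to a terminal methylene. Both changes should favour the reactant, so the forecaster concluded that the shift would be uphill.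

How high is the barrier? Energies are given in electronic energy at ωB97M-V/def2-TZVP//B3LYP-D3(BJ)/def2-SVP in the gas phase, unless something else is named, and a barrier is counted from the reactant at its lowest located minimum. The calculation gives a 34.7 kcal/mol barrier in electronic energy above the reactant at its lowest located minimum at ωB97M-V/def2-TZVP//B3LYP-D3(BJ)/def2-SVP in the gas phase. The blind forecast of 26.0 kcal/mol for the barrier in electronic energy above the reactant at its lowest located minimum at ωB97M-V/def2-TZVP//B3LYP-D3(BJ)/def2-SVP in the gas phase came out 8.7 kcal/mol too low.

You can quote the same saddle point in other kinds of energy. Include the zero-point energy and you have a 31.7 kcal/mol barrier in electronic energy with zero-point energy above the reactant at its lowest located minimum at ωB97M-V/def2-TZVP//B3LYP-D3(BJ)/def2-SVP in the gas phase. Enthalpy comes next, with a 31.0 kcal/mol barrier in enthalpy above the reactant at its lowest located minimum at ωB97M-V/def2-TZVP//B3LYP-D3(BJ)/def2-SVP in the gas phase. Free energy then gives a 32.9 kcal/mol barrier in free energy (harmonic, 1 atm) above the reactant at its lowest located minimum at ωB97M-V/def2-TZVP//B3LYP-D3(BJ)/def2-SVP in the gas phase. What does the treatment of low modes after Grimme do? It places each vibration's entropy between that of a harmonic oscillator and that of a free rotor, the softer the vibration the closer to the rotor, while the other terms stay harmonic. With that treatment the step has a 32.6 kcal/mol barrier in free energy (low modes after Grimme, 1 M) above the reactant at its lowest located minimum at ωB97M-V/def2-TZVP//B3LYP-D3(BJ)/def2-SVP in the gas phase.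

Now keep the geometries and change the level of theory. Keeping the structures of the saddle point and of the minima on both sides as B3LYP-D3(BJ)/def2-SVP gave them, the barrier in electronic energy above the reactant at its lowest located minimum in the gas phase is 29.4 kcal/mol at B3LYP-D3(BJ)/def2-SVP, 33.2 kcal/mol at B3LYP/6-31G(d), 34.2 kcal/mol at M06-2X/def2-TZVP, 31.3 kcal/mol at ωB97X-D/def2-SVP and 34.7 kcal/mol at ωB97M-V/def2-TZVP.

What about a continuum around the molecule? Going from the gas phase to the SMD (solvation model based on density) continuum model of acetonitrile at B3LYP-D3(BJ)/def2-SVP, in electronic energy, moves the barrier, counted from the reactant at its lowest located minimum, by 0.9 kcal/mol, which counts as about the same.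

Where does the step lead? The path ends with a reaction energy in electronic energy between the minima at the two ends of the path at ωB97M-V/def2-TZVP//B3LYP-D3(BJ)/def2-SVP in the gas phase that comes to 5.8 kcal/mol. The calculation adds a reaction energy in electronic energy between the separate, relaxed molecules of the two sides at ωB97M-V/def2-TZVP//B3LYP-D3(BJ)/def2-SVP in the gas phase that comes to 11.9 kcal/mol. The blind forecast of 4.0 kcal/mol for the reaction energy in electronic energy between the separate, relaxed molecules of the two sides at ωB97M-V/def2-TZVP//B3LYP-D3(BJ)/def2-SVP in the gas phase came out 7.9 kcal/mol too low.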